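`C[C:7]([O:2][C@H:6](c1ccccc1Cl)[CH:1]=[CH2:5])=[CH2:3]`

Six atoms form the ring to watch: C3, C7, O2, C6, C1 and C5, in that sequence, closing back on C3. A sceptic checks that claim against the reaction as drawn, `C[C:7]([O:2][C@H:6](c1ccccc1Cl)[CH:1]=[CH2:5])=[CH2:3]>>C[C:7](=[O:2])[CH2:3][CH2:5]/[CH:1]=[CH:6]/c1ccccc1Cl`. The step drawn here, read from left to right, is a Claisen-type [3,3]-sigmatropic rearrangement of an allyl vinyl or allyl aryl ether, sulfide or amine.

Read the left side atom by atom. C3 is a methylene end, joined by a double bond to C7. C7 also carries a methyl group and O2. O2 is joined to C6, the stereocentre that bears the chlorinated benzene ring. C6 is joined to C1, and C1 is joined by a double bond to C5, the second methylene end. C3 and C5 share no bond on this side, and that gap is the one place where the ring of six is still open.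

Now the right side. C3-C5 is a new bond, and O2-C6 is lost. C7-O2 rises to a double bond, the ketone of the product. C6-C1 rises to a double bond, drawn trans, with the chlorinated ring still on C6. C3-C7 drops to a single bond, and C1-C5 drops to a single bond.

That much the drawing settles. It leaves open how C3-C5 and O2-C6 behave along the path, and how high the path climbs. Any number needs its terms fixed. Unless something else is named, an energy here is an electronic energy at B3LYP-D3(BJ)/def2-SVP in the gas phase and a barrier is counted from the minimum at the reactant end of the path. Likewise, by bond order is meant the Wiberg bond order in the IAO basis, by charge the IAO charge.

Take C3-C5 and O2-C6 on the way up: how long is each, and what bond order does it carry? At 25% of the stretch of the path in which the bonds change, the electronic energy at B3LYP-D3(BJ)/def2-SVP in the gas phase is 24.4 kcal/mol above the minimum at the reactant end of the path, with C3-C5 at 2.72 Å (bond order 0.10), O2-C6 at 1.80 Å (0.58).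

Where, then, does the transition state lie? The transition state is reached at 39% of the stretch of the path in which the bonds change. There the six reacting atoms form a boat. Is that place to be called early or late? Early or late is judged here by the bond orders: on average the two forming and breaking bonds have come 40% of their way at the transition state (early under 40%, late over 60%), which makes it central; the place on the way, in per cent of the stretch, is a second measure.

How high is this saddle point? The calculation gives a barrier of 26.3 kcal/mol at B3LYP-D3(BJ)/def2-SVP in the gas phase, in electronic energy, above the minimum at the reactant end of the path. Beside it stands a barrier of 33.5 kcal/mol at ωB97M-V/def2-TZVP//B3LYP-D3(BJ)/def2-SVP in the gas phase, in electronic energy, above the minimum at the reactant end of the path.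

Do C3-C5 and O2-C6 change in step, or one and then the other? Along the path C3-C5 lags behind O2-C6. And where does each reach the midpoint of its change? O2-C6 has made half of its change by 33% of the stretch of the path in which the bonds change, and C3-C5 has made half of its change by 61% of that stretch. The path has a single stage.

Look past the transition state at the same atoms: how long are C3-C5 and O2-C6 now? At 49% of the stretch of the path in which the bonds change, the electronic energy at B3LYP-D3(BJ)/def2-SVP in the gas phase is 25.4 kcal/mol above the minimum at the reactant end of the path, with C3-C5 at 2.46 Å (bond order 0.33), O2-C6 at 2.09 Å (0.27).

The path goes on beyond the point at 49% of that stretch: the energy there is still 48.2 kcal/mol above the minimum at the product end of the path. Next comes a reaction energy of -22.8 kcal/mol at B3LYP-D3(BJ)/def2-SVP in the gas phase, in electronic energy, between the minima at the two ends of the path.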